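`CS(=O)(=O)[N:3]=[N+:8]=[N-:5].C[C:6]([N+](=O)[O-])=[CH2:9]`

The bonds to make are N3-C6 and N5-C9, read straight off the drawn step `CS(=O)(=O)[N:3]=[N+:8]=[N-:5].C[C:6]([N+](=O)[O-])=[CH2:9]>>CS(=O)(=O)[N:3]1[N:8]=[N:5][CH2:9][C@:6]1(C)[N+](=O)[O-]`. No bond in the drawing breaks outright. C6-C9 drops to a single bond, and N3-N8 drops to a single bond. N8-N5 is drawn double on both sides, but the formal charges on N8 and N5 are gone in the product.

The step drawn here, read from left to right, is a 1,3-dipolar cycloaddition of an azide to an alkene.

Who sits where, for later me: N3 carries the sulfonyl group, and N5 is the far end of the nitrogen chain, with N8 between them. C6 carries the methyl group and the nitro group, while C9 is the bare methylene end. So N3 ends up bonded to the substituted carbon, N5 to the methylene end, and the product is a five-membered ring with the sulfonyl group on a ring nitrogen.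

Where the geometry comes from: the saddle point and the minima on both sides were optimised at B3LYP-D3(BJ)/def2-SVP in the gas phase. At the saddle point the reacting atoms form a ring of five atoms. Every other level below is a single point on those geometries. Two things to pin down. How high is this saddle point at each level? And how far does each single point sit from the number at the geometry's own level?

What follows is electronic energy at B3LYP-D3(BJ)/def2-SVP in the gas phase, with each barrier counted from the separated molecules, wherever nothing else is named. The starting number for these notes is a barrier of 11.8 kcal/mol at B3LYP-D3(BJ)/def2-SVP in the gas phase, in electronic energy, above the separated molecules. Keeping the same geometries, the next single point brings a barrier of 11.7 kcal/mol at B3LYP-D3(BJ)/6-31G(d)//B3LYP-D3(BJ)/def2-SVP in the gas phase, in electronic energy, above the separated molecules. Moving over to the other functional's name in the list, the calculation has a barrier of 18.1 kcal/mol at ωB97X-D/6-311+G(d,p)//B3LYP-D3(BJ)/def2-SVP in the gas phase, in electronic energy, above the separated molecules. The remaining single point comes out as a barrier of 23.1 kcal/mol at ωB97X-D/def2-TZVP//B3LYP-D3(BJ)/def2-SVP in the gas phase, in electronic energy, above the separated molecules.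

Now the other end of the step, the closed ring `C[C@]1([N+](=O)[O-])CN=NN1S(C)(=O)=O`. Its starting number is a reaction energy of -28.8 kcal/mol at B3LYP-D3(BJ)/def2-SVP in the gas phase, in electronic energy, between the separate, relaxed molecules of the two sides. The first single point brings a reaction energy of -28.4 kcal/mol at B3LYP-D3(BJ)/6-31G(d)//B3LYP-D3(BJ)/def2-SVP in the gas phase, in electronic energy, between the separate, relaxed molecules of the two sides. The next entry is a reaction energy of -31.6 kcal/mol at ωB97X-D/6-311+G(d,p)//B3LYP-D3(BJ)/def2-SVP in the gas phase, in electronic energy, between the separate, relaxed molecules of the two sides. Closing the list stands a reaction energy of -26.1 kcal/mol at ωB97X-D/def2-TZVP//B3LYP-D3(BJ)/def2-SVP in the gas phase, in electronic energy, between the separate, relaxed molecules of the two sides.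

Back to the saddle point, to write down each gap in the same order of levels. Taking the first single point, with B3LYP-D3(BJ)/def2-SVP as the reference, B3LYP-D3(BJ)/6-31G(d)//B3LYP-D3(BJ)/def2-SVP moves the barrier, counted from the separated molecules, by no more than 0.1 kcal/mol, in electronic energy in the gas phase: the two values count as about the same. For the next one, with B3LYP-D3(BJ)/def2-SVP as the reference, ωB97X-D/6-311+G(d,p)//B3LYP-D3(BJ)/def2-SVP gives a barrier, counted from the separated molecules, that is 6.3 kcal/mol higher, in electronic energy in the gas phase. And for the remaining one, with B3LYP-D3(BJ)/def2-SVP as the reference, ωB97X-D/def2-TZVP//B3LYP-D3(BJ)/def2-SVP gives a barrier, counted from the separated molecules, that is 11.3 kcal/mol higher, in electronic energy in the gas phase.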